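`c1ccc([C:5]#[N+:4][S-:9])cc1.C1CC1[C:3]#[CH:1]>>c1ccc(-[c:5]2[n:4][s:9][cH:1][c:3]2C2CC2)cc1`

`c1ccc([C:5]#[N+:4][S-:9])cc1.c1cc([C:3]#[CH:1])co1>>c1ccc(-[c:5]2[n:4][s:9][cH:1][c:3]2-c2ccoc2)cc1`

The two reactions drawn here belong to one class: read from left to right, each is a 1,3-dipolar cycloaddition of a nitrile sulfide to an alkyne.

Same in both: the nitrile sulfide, benzonitrile sulfide, `c1ccc([C:5]#[N+:4][S-:9])cc1`, with a phenyl group on C5 and then the chain of C5, N4 and S9. It is drawn with a triple bond C5-N4, a formal plus on N4 and a formal minus on S9. Each alkyne has one substituent: C1 is the end carbon and keeps its hydrogen, and C3 is the inner carbon that carries the group. Two bonds form, C5-C3 and S9-C1, in the cyclopropyl member and the 3-furyl member alike, and no bond breaks. C5-N4 and C3-C1 are both triple in the reactants and stand as bonds of the new ring in the products.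

The one change is the group on C3, an atom that gains a bond. In the cyclopropyl member it is a three-membered carbon ring, joined through one of its carbons. In the 3-furyl member it is a furan ring, five-membered with one oxygen, joined through a ring carbon that has no bond to that oxygen.

The products are neutral isothiazoles, five-membered rings with nitrogen and sulfur side by side: `c1ccc(-[c:5]2[n:4][s:9][cH:1][c:3]2C2CC2)cc1` for the cyclopropyl member and `c1ccc(-[c:5]2[n:4][s:9][cH:1][c:3]2-c2ccoc2)cc1` for the 3-furyl member. In each, the phenyl group stays on C5 and the varied group stays on C3.

Two barriers that lie 1.0 kcal/mol or less apart count as too close to call; every barrier below is computed at B3LYP-D3(BJ)/def2-SVP in the gas phase; one set of geometries, from B3LYP-D3(BJ)/def2-SVP, serves both kinds of energy, and the harmonic frequencies come from there too; for either member a barrier is the height above the separated molecules; 298.15 K and 1 atm, ideal gas, are the conditions of the free energies; from two separated molecules a barrier in free energy also counts the free motion that is lost when the two move as one at the saddle point, which the electronic energy leaves out.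

In electronic energy, the cyclopropyl member has a barrier of 8.8 kcal/mol and the 3-furyl member one of 7.4 kcal/mol: the two lie 1.4 kcal/mol apart, and the 3-furyl member has the lower barrier.

In free energy the barrier is 21.1 kcal/mol for the cyclopropyl member and 20.5 kcal/mol for the 3-furyl member: 0.6 kcal/mol apart, and so too close to call.

The cyclopropyl member's barrier moves by +12.3 kcal/mol from electronic energy to free energy, the 3-furyl member's by +13.1 kcal/mol; the gap between the two, counted as the 3-furyl member's barrier less the cyclopropyl member's, changes from -1.4 kcal/mol to -0.6 kcal/mol, by 0.8 kcal/mol.

Across 343 counted pairs of 273 reactions in this class, a barrier's move has a median size of 11.8 kcal/mol, a gap's move one of 0.4 kcal/mol, and eight of ten gaps move by no more than 1.0 kcal/mol; 116 of the pairs have a gap that is called in electronic energy: in free energy the order is kept in 84 of these, turned round in none and too close to call in 32; the count takes in this pair too.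

If a further pair of this class is in question, the gap in free energy is usually found within 1.0 kcal/mol of the gap in electronic energy; against a gap's 0.4 kcal/mol, a barrier's own median move is 11.8 kcal/mol: twice as much or more; the 1.0 kcal/mol comes from the spread of the gaps' moves and says nothing of the error of the harmonic treatment.

Here the gap moves by 0.8 kcal/mol, which is within the allowance of 1.0 kcal/mol; and the order that is called in electronic energy cannot be called in free energy.

How often such an estimate holds was counted on some computed cases of the class; for further cases it may hold less often.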